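Notes to self on the ring opening of `C#Cc1cnoc1` to `C#CC=C=CN=O`, forecast against calculation.

On seeing the structures, the forecaster thought of a group walking from one ring carbon to its neighbour. It pictured the alkynyl carbon bridged over two ring carbons, sharing partial bonds to both. The forecaster reasoned that the carbon-oxygen bond of the ring would let go in the same motion. It expected the nitroso group and the allene to build up as that happened.

Before going on, what the drawing itself says. The labelled reaction is `C#[C:2][c:7]1[cH:9][n:4][o:6][cH:5]1>>C#[C:2][CH:5]=[C:7]=[CH:9][N:4]=[O:6]`. The ethynyl group hangs on C7 through C2. C7 is joined in the ring to C9 and to C5, C9 to N4, N4 to O6, and O6 back to C5, so the ring has five atoms. C2-C5 forms. C2-C7 breaks. C5-O6 breaks, and that opens the ring. In the product C5, C7 and C9 are the three carbons of the allene, and N4 and O6 are the nitroso group at the end of the chain.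

On the cost, the forecaster argued that the ring would give up its cyclic stabilisation in exchange for cumulated and nitroso functionality. It reasoned that two bonds break while only one forms. The forecaster held that an alkynyl carbon could bridge reasonably through its pi system, but that the three-centre arrangement over an opening ring would still be demanding. The barrier should therefore lie above those of simple pericyclic ring openings.

On the look of the saddle point, the forecaster reasoned that extensive bond reorganisation should push the transition state toward the product side. It expected the bond from the migrating carbon to its old partner to be stretched to a bridging distance. It expected the carbon-oxygen bond to be largely severed, with the nitroso and allene fragments developed.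

Now the calculation, geometry to begin with. The saddle point shows 1.50 Å for C2-C5 and 1.86 Å for C2-C7 and 1.43 Å for C5-O6 at the transition state. For reference, the starting ring has C2-C7 measuring 1.42 Å at the reactant end of the path and C5-O6 measuring 1.33 Å. A convention to keep in mind: the bond orders are of Wiberg's kind, in the IAO basis and the charges are IAO charges, at B3LYP-D3(BJ)/def2-SVP. How far has each bond got? For the migration, C2-C5 has covered 78% of the way to its product bond order at the transition state, and C2-C7 has covered 66% of the way to its product bond order. For the ring opening, C5-O6 has covered 23% of the way to its product bond order. The calculation also finds that the bond order of C2-C7 at the transition state, 0.38, is smaller than that of C5-O6, 0.91. As for the sequence, along the path C2-C5 changes before C5-O6, and along the path C2-C7 changes before C5-O6. About the profile as a whole, the path runs in two stages through a single transition state, with no minimum between them. The overall measure: on average the three forming and breaking bonds stand at 56% of their change in bond order at the transition state.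

Next the energies, with the convention stated once: barriers are counted from the minimum at the reactant end of the path; unless something else is named they are given in electronic energy, in the gas phase, at M06-2X/def2-TZVP//B3LYP-D3(BJ)/def2-SVP. The calculation gives a 90.4 kcal/mol barrier in electronic energy above the minimum at the reactant end of the path at M06-2X/def2-TZVP//B3LYP-D3(BJ)/def2-SVP in the gas phase. How does that depend on the functional? The same saddle point gives a barrier in electronic energy above the minimum at the reactant end of the path in the gas phase of 91.5 kcal/mol at B3LYP-D3(BJ)/def2-SVP, 88.5 kcal/mol at ωB97M-V/def2-TZVP and 90.4 kcal/mol at M06-2X/def2-TZVP. For the whole step the calculation gives a reaction energy of 63.7 kcal/mol in electronic energy between the minima at the two ends of the path at M06-2X/def2-TZVP//B3LYP-D3(BJ)/def2-SVP in the gas phase.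

Verdicts, item by item. On the migrating carbon's old bond: the blind forecast of 1.90 Å for C2-C7 at the transition state came out 0.04 Å too long, which counts as a hit. On the ring bond to oxygen: the forecast of 2.05 Å for C5-O6 came out 0.62 Å too long. On the place of the saddle point along the path: the blind forecast that the transition state would be late does not hold: this is a central transition state. On the height of the climb: the blind forecast of 62.0 kcal/mol for the barrier in electronic energy above the minimum at the reactant end of the path at M06-2X/def2-TZVP//B3LYP-D3(BJ)/def2-SVP in the gas phase came out 28.4 kcal/mol too low.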